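How far, and which way, is the barrier of `CNC(C)[CH:6]=[O:3].[H][H]>>CNC(C)[CH2:6][OH:3]` corrected, and what margin do I keep on a further step of its class?

Start with the ring of four atoms at the saddle point, the place where the bonds change: it runs from C6 to O3, on to Ha, on to Hb and back to C6. Sorted by what happens to the bonds, this step stands with steps that start from two molecules, from a public data set, recomputed at one level, in which likewise a carbon-hydrogen bond forms, a hydrogen-oxygen bond forms, a hydrogen-hydrogen bond breaks and a carbon-oxygen double bond becomes a single bond. The sorting looks at the changing bonds and at which of them share an atom, at nothing beyond in the molecules; the members hold up to 9 non-hydrogen atoms.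

Now take the two molecules in turn. One is an aldehyde with a chain of three carbons. Its carbonyl carbon, C6, carries O3 by a double bond, one hydrogen and one neighbouring carbon. That neighbour carries a methyl group and a methylamino group, whose nitrogen bears one hydrogen and a second methyl group. O3 is bound to C6 alone. The other molecule is dihydrogen, with Ha and Hb bound to each other and to nothing else. In the step, Ha-Hb breaks and C6-O3 drops to a single bond. The new bonds of the product are C6-Hb and O3-Ha: C6 now bears two hydrogens, and O3 is the oxygen of a hydroxyl group.

The two barriers are taken from the separated molecules; one level serves throughout, B3LYP-D3(BJ)/def2-SVP in the gas phase, for geometries and harmonic frequencies too; in this class two molecules meet at the saddle point. At absolute zero the vibrations still hold energy, the zero-point energy; its change up to the saddle point corrects the electronic barrier. This step's barrier: 66.2 kcal/mol in electronic energy, 69.3 kcal/mol with zero-point energy; the correction is +3.1 kcal/mol. The class is counted over 44 steps: their median correction is +1.8 kcal/mol, and four in five of them fall between +1.1 kcal/mol and +3.0 kcal/mol; the step told here lies over that range. The rule to carry over: electronic barrier plus 1.8 kcal/mol gives the barrier with zero-point energy, within 1.2 kcal/mol for at least four in five counted steps. Here: 66.2 kcal/mol plus 1.8 kcal/mol makes 68.0 kcal/mol, against 69.3 kcal/mol computed: 1.3 kcal/mol apart, outside the margin.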